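`N/[C:1](=[N:3]\O)[O:4][CH3:6]`

The bonds to make and break, C6-N3 and C6-O4, stand in this reaction: `N/[C:1](=[N:3]\O)[O:4][CH3:6]>>N[C:1]([N:3](O)[CH3:6])=[O:4]`. The steps classed with this one are steps that start from one molecule, taken from two public data sets and computed anew; they share one pattern of bonds with it: a carbon-nitrogen bond forms, a carbon-oxygen bond breaks, a carbon-oxygen single bond becomes a double bond and a carbon-nitrogen double bond becomes a single bond. In the steps of one class the same bonds change and the same ones share an atom; the members have at most 9 non-hydrogen atoms.

C6-N3 forms and C6-O4 breaks at the methyl carbon C6, which carries three hydrogens besides O4. The reactant is one molecule built round C1, a carbon bonded to three heteroatoms: an amino nitrogen, the oxygen O4 and the nitrogen N3. O4 is the oxygen of a methoxy group, joined by single bonds to C1 and C6. N3 is joined to C1 by a double bond and carries a hydroxyl group. O4 and N3 both stand on C1, and the methyl group has to change partner from the one to the other inside the same molecule. C1-O4 rises to a double bond and C1-N3 drops to a single bond. At the saddle point the reacting atoms C1, N3, C6 and O4 form a ring of four atoms. The product is a urea with the carbonyl oxygen O4 on C1, and N3 now bears the methyl group beside its hydroxyl group.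

One level throughout, B3LYP-D3(BJ)/def2-SVP, gas phase, geometries and harmonic frequencies included; in this class one molecule passes through the saddle point; each barrier is taken from the minimum at the reactant end of the path. The zero-point energy is the vibrational energy left at absolute zero; the saddle point's share less the starting point's is added to the electronic barrier. This step's barrier goes from 55.2 kcal/mol in electronic energy to 53.0 kcal/mol with zero-point energy: by -2.2 kcal/mol. 46 of this class's steps give a median correction of -2.1 kcal/mol; their middle four fifths span -3.1 kcal/mol to -1.1 kcal/mol; the step told here lies inside that range. The rule to carry over: electronic barrier less 2.1 kcal/mol gives the barrier with zero-point energy, within 1.0 kcal/mol for at least four in five counted steps. On this step the rule predicts 53.1 kcal/mol, the calculation finds 53.0 kcal/mol, 0.1 kcal/mol away, inside the margin.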